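In `c1ccc([C:2]#[N+:5][CH2-:8])cc1.C[CH:6]=[O:7]>>C[C@@H:6]1[C:2](c2ccccc2)=[N:5][CH2:8][O:7]1` two bonds have to be made, C2-C6 and C8-O7, and C6-O7 drops to a single bond. As drawn, from left to right, this step is a 1,3-dipolar cycloaddition of a nitrile ylide to a carbonyl group. No bond is drawn as breaking outright. The left side holds two molecules. One is the nitrile ylide, a phenyl group on its nitrile carbon C2, a formal plus charge on N5 and a formal minus charge on the methylene end C8. The other is acetaldehyde, with its carbonyl group between C6 and O7 and a methyl group and a hydrogen on C6. The right side holds one neutral molecule, a five-membered ring with one oxygen and one nitrogen in it. The new C2-C6 bond links the nitrile carbon of the ylide to the carbonyl carbon. The new C8-O7 bond links the methylene end of the ylide to the carbonyl oxygen. The drawn triple bond between C2 and N5 appears on the product side as a double bond, and neither formal charge remains there. C6 is a stereocentre in the product, and the drawing gives it one configuration. For both reaction energies the reactant side's energy is taken off the product side's: a difference between the separate, relaxed molecules of the two sides; the geometries, the harmonic frequencies and the energies all come from one level, B3LYP-D3(BJ)/def2-SVP in the gas phase; throughout this class two molecules become one; free energies are for ideal gases at 298.15 K, each species at 1 atm. In electronic energy the reaction energy is -56.2 kcal/mol, in free energy -36.3 kcal/mol: this step's correction comes to +19.9 kcal/mol. By itself the entropy term is +15.2 kcal/mol: of two molecules' translation and rotation only one molecule's is left in the product; the remaining +4.7 kcal/mol of the correction comes from zero-point energy and thermal enthalpy. Class aside, over 22,021 computed steps in which two molecules become one, none larger than 28 non-hydrogen atoms, the corrections centre on a median of +18.1 kcal/mol, with four in five between +16.1 kcal/mol and +19.7 kcal/mol; for a step whose class is not counted, that gives: electronic reaction energy plus 18.1 kcal/mol, margin 2.0 kcal/mol. That count is mostly of cycloadditions, though, and a whole class of any kind can lie outside its margin, often at about 15 kcal/mol. In this class by itself 51 steps are counted: a median correction of +19.9 kcal/mol, with four in five from +18.4 kcal/mol to +20.6 kcal/mol; the step told here stands inside that range. The finer rule puts the reaction energy in free energy of a further step of the class at its electronic reaction energy plus 19.9 kcal/mol, margin 1.5 kcal/mol, that range's farthest reach from its median; the margins told here describe the correction's spread, not the reaction energy's accuracy. For this step the coarser estimate is -38.1 kcal/mol, the computed value -36.3 kcal/mol: 1.8 kcal/mol away, inside the coarser rule's margin of 2.0 kcal/mol. The class's rule on this step: -56.2 kcal/mol plus 19.9 kcal/mol gives -36.3 kcal/mol, which is the computed value to the tenth; on this step the class's rule is the closer of the two.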